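The question is what barrier this step has at two levels of theory on one set of geometries, whether it goes with its class, and what to allow for on a next step of that class. In `[H]/N=[CH:1]\[C@H:9](C)[C@H:5](C)[OH:8]>>C/[CH:5]=[CH:9]\C.[H]/N=[CH:1]\[OH:8]`, a hydroxyl group stands on C5, an imine group ends at C1, and C9 lies between them.

This step is classed by the bonds that change in it: a carbon-oxygen bond forms, a carbon-carbon bond breaks, a carbon-oxygen bond breaks and a carbon-carbon single bond becomes a double bond; the other members are steps that start from one molecule, taken from two public data sets and computed anew, that share this pattern. The sorting looks at the changing bonds and at which of them share an atom, at nothing beyond in the molecule; the members hold up to 10 non-hydrogen atoms.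

The reactant is one open-chain molecule. C1 carries one hydrogen and a double bond to a nitrogen that bears its own hydrogen. C9 carries one hydrogen and a methyl group and is bonded to both C1 and C5. C5 carries one hydrogen, a methyl group and the oxygen O8. C5 and C9 are both stereocentres as drawn. The reacting atoms form a ring of four atoms at the saddle point. C1-O8 forms, C9-C1 breaks and C5-O8 breaks. C5-C9 rises to a double bond. The step gives two molecules. One is a butene whose new double bond joins C5 and C9, each now bearing one methyl group and one hydrogen, with the two methyl groups on the same side as drawn. In the other, C1 now bears the hydroxyl group O8 beside its hydrogen and its double bond to nitrogen.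

Counted from the minimum at the reactant end of the path: electronic energies, gas phase, geometries from B3LYP-D3(BJ)/def2-SVP throughout. 72.0 kcal/mol at B3LYP-D3(BJ)/def2-SVP, 76.8 kcal/mol at ωB97M-V/def2-TZVP: this step's barrier moves by +4.8 kcal/mol between the two. Of its class 343 steps are computed alike: for them that move has a median of +3.6 kcal/mol, and eight of ten lie between +0.9 kcal/mol and +6.6 kcal/mol: this step lies inside that span. The rule to carry over to a next step of this class computed alike: barrier at B3LYP-D3(BJ)/def2-SVP plus the class's median gives the barrier at ωB97M-V/def2-TZVP, within 3.0 kcal/mol for eight of ten or more of the steps counted. Taken as it is, this step's barrier at B3LYP-D3(BJ)/def2-SVP misses the one at ωB97M-V/def2-TZVP by 4.8 kcal/mol; adding the median gives 75.6 kcal/mol and leaves 1.2 kcal/mol: within the allowance. This step is one of the 343 steps counted.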